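What has to be made and broken in `O=C[C:1]([CH:4]=[CH2:2])=[CH2:3].C[C:6](c1ccco1)=[S:9]>>C[C@@:6]1(c2ccco2)[CH2:2][CH:4]=[C:1](C=O)[CH2:3][S:9]1`, and how do I get from those bonds to the reaction energy of the step?

Two bonds have to be made: C2-C6, from one methylene end of the diene to the thiocarbonyl carbon, and C3-S9, from the other methylene end to sulfur. None has to be broken outright. As drawn, from left to right, this step is a hetero-Diels-Alder reaction of a diene with a thiocarbonyl compound.

Let us take the molecules in turn. The diene is `[CH2:2]=[CH:4][C:1](=[CH2:3])C=O`, and its chain runs C3, C1, C4, C2, with double bonds at C1-C3 and C2-C4. Its two ends, C2 and C3, carry two hydrogens each. Of the inner carbons, C1 bears a formyl group and C4 bears one hydrogen. The partner is the thioketone `C[C:6](=[S:9])c1ccco1`, with S9 double-bonded to C6. That carbon also carries a methyl group and a furan ring, attached through the ring carbon next to the ring oxygen.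

The product side holds one molecule, `C[C@@:6]1(c2ccco2)[CH2:2][CH:4]=[C:1](C=O)[CH2:3][S:9]1`, whose six-membered ring contains five carbons and S9. C6-S9, C2-C4 and C1-C3 each drop to a single bond, and C4-C1 rises to a double bond. C6 becomes a stereocentre, drawn with one configuration.

Each reaction energy is the difference between the separate, relaxed molecules of the two sides: what the product side has, less what the reactant side has; the class is one in which two molecules become one; everything here is at B3LYP-D3(BJ)/def2-SVP in the gas phase, the geometries and harmonic frequencies too. This step's reaction energy is -36.6 kcal/mol in electronic energy and -32.7 kcal/mol with zero-point energy: a correction of +3.9 kcal/mol. Joining two molecules into one turns part of their free motion into vibrations; each vibration holds zero-point energy even at absolute zero, and the product side carries more of that energy: the surplus is the correction. Over all 30,156 computed steps in which two molecules become one, whatever their class, none larger than 28 non-hydrogen atoms, +4.5 kcal/mol is the median correction, and from +3.4 kcal/mol to +5.6 kcal/mol lie four in five; so the rule by the count of molecules reads, for a step of no known class: its electronic reaction energy plus 4.5 kcal/mol, with 1.1 kcal/mol as the margin. That margin comes from the classes counted, most of them cycloadditions, and holds less often outside them. Taken by itself, this class has 160 counted steps with a median correction of +3.9 kcal/mol, and +3.1 kcal/mol to +4.7 kcal/mol holds four in five; the step told here stands inside that range. Knowing the class sharpens the estimate: add 3.9 kcal/mol to the electronic reaction energy of a further step to reach the one with zero-point energy, margin 0.8 kcal/mol (how far that range reaches from its median: at least four in five of the counted steps stay within that margin); both margins are on the correction between the two kinds of energy, neither on the level's own error. This step by the count of molecules: -32.1 kcal/mol, against -32.7 kcal/mol from the calculation, a gap of 0.6 kcal/mol, inside the count's margin of 1.1 kcal/mol. The class's rule on this step: -36.6 kcal/mol plus 3.9 kcal/mol gives -32.7 kcal/mol, which is the computed value to the tenth; the nearer estimate is the class's.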